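`C=CC[N+:9](=[CH2:5])[O-:2].C1CC1[C:6]#[CH:8]`

Two bonds have to be made here: C5-C8 forms between the methylene carbon of `C=CC[N+:9](=[CH2:5])[O-:2]` and the terminal alkyne carbon of `[CH:8]#[C:6]C1CC1`, and O2-C6 forms between the oxygen that carries the negative charge and the alkyne carbon that bears the cyclopropyl group. Nothing is broken outright. Within the first molecule C5-N9 drops to a single bond, and within the alkyne C8-C6 drops to a double bond. N9 keeps its allyl group throughout, and the cyclopropyl ring stays on C6. The product is `C=CC[N:9]1[CH2:5][CH:8]=[C:6](C2CC2)[O:2]1`, whose new ring holds O2, N9, C5, C8 and C6.

At the saddle point the reacting atoms form a ring of five atoms. That saddle point and the minima on both sides were optimised at B3LYP-D3(BJ)/def2-SVP in the gas phase. Every other level met below is a single point on those geometries.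

For somebody who wants to use this step, the open questions are plain. How high is the barrier at the level of the geometry? What do the other levels make of the same saddle point? What does the dispersion term do to the number?

One convention comes before any value: energies are given in electronic energy at B3LYP-D3(BJ)/def2-SVP in the gas phase, unless something else is named, and a barrier is counted from the separated molecules. For the climb to the saddle point, the optimisation itself yields a barrier of 7.8 kcal/mol in electronic energy above the separated molecules at B3LYP-D3(BJ)/def2-SVP in the gas phase. With the dispersion term left out, the result is a barrier of 15.0 kcal/mol in electronic energy above the separated molecules at B3LYP/def2-SVP//B3LYP-D3(BJ)/def2-SVP in the gas phase. Next comes a barrier of 12.4 kcal/mol in electronic energy above the separated molecules at M06-2X/6-311+G(d,p)//B3LYP-D3(BJ)/def2-SVP in the gas phase. The last level on the same structures has a barrier of 13.9 kcal/mol in electronic energy above the separated molecules at M06-2X/def2-TZVP//B3LYP-D3(BJ)/def2-SVP in the gas phase.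

Now the energy of the whole step, from the two starting molecules to the ring product. The calculation finds a reaction energy of -51.4 kcal/mol in electronic energy between the separate, relaxed molecules of the two sides at B3LYP-D3(BJ)/def2-SVP in the gas phase. Stripped of the dispersion term, it is a reaction energy of -45.5 kcal/mol in electronic energy between the separate, relaxed molecules of the two sides at B3LYP/def2-SVP//B3LYP-D3(BJ)/def2-SVP in the gas phase. Then follow a reaction energy of -51.1 kcal/mol in electronic energy between the separate, relaxed molecules of the two sides at M06-2X/6-311+G(d,p)//B3LYP-D3(BJ)/def2-SVP in the gas phase and a reaction energy of -50.2 kcal/mol in electronic energy between the separate, relaxed molecules of the two sides at M06-2X/def2-TZVP//B3LYP-D3(BJ)/def2-SVP in the gas phase.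

What remains is the set of differences in the barrier. As for the dispersion term, at B3LYP-D3(BJ)/def2-SVP, in electronic energy, the D3(BJ) dispersion term lowers the barrier, counted from the separated molecules, by 7.2 kcal/mol. Set against B3LYP-D3(BJ)/def2-SVP, M06-2X/6-311+G(d,p)//B3LYP-D3(BJ)/def2-SVP raises the barrier, counted from the separated molecules, by 4.6 kcal/mol, both in electronic energy in the gas phase. Set against B3LYP-D3(BJ)/def2-SVP, M06-2X/def2-TZVP//B3LYP-D3(BJ)/def2-SVP raises the barrier, counted from the separated molecules, by 6.1 kcal/mol, both in electronic energy in the gas phase.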